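What separates the E-imine path from the Z-imine path when the ring of `c1ccc(C2=N[C@H](c3ccccc3)C2)cc1` opens? A sceptic begins with what can be read off the drawing. The starting molecule contains a four-membered ring. The labelled form, `c1ccc([C:3]2=[N:6][C@H:2](c3ccccc3)[CH2:5]2)cc1`, spells out its atoms: C3 carries one phenyl group and is double-bonded to N6; N6 is joined to C2; C2 carries the second phenyl group and a hydrogen; C5 is a methylene group linking C2 back to C3.

Which bonds have to change? The step is `c1ccc([C:3]2=[N:6][C@H:2](c3ccccc3)[CH2:5]2)cc1>>c1ccc([C:3](/[N:6]=[CH:2]/c2ccccc2)=[CH2:5])cc1`. C5-C2 breaks. C5-C3 rises to a double bond. N6-C2 rises to a double bond. C3-N6 drops to a single bond. Do these bonds tell the two paths apart? Both paths share this list, and the difference lies in the geometry of the new imine bond. In the E-imine, `[CH2:5]=[C:3](/[N:6]=[CH:2]/c1ccccc1)c1ccccc1`, the phenyl group on C2 and the atom C3 stand on opposite sides of the N6-C2 double bond. In the Z-imine, `C=C(/N=C\c1ccccc1)c1ccccc1`, they stand on the same side.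

Several things have to be known before anything can be said about this fork. Where along the way does each transition state stand? How high is each barrier? Where does each product lie against the reactant? And how stretched is the breaking ring bond at each saddle point?

Take position along the path. For any talk of how far a bond has changed, bond orders are Wiberg bond orders in the IAO basis, at B3LYP-D3(BJ)/def2-SVP. In the calculation, the transition state is central in both paths.

The next thing to pin down is height, and height needs a convention: barriers are counted from the reactant at its lowest located minimum; unless something else is named they are given in electronic energy, in the gas phase, at ωB97M-V/def2-TZVP//B3LYP-D3(BJ)/def2-SVP. For the two barriers, from the E-imine path to the Z-imine path the barrier in electronic energy above the reactant at its lowest located minimum at ωB97M-V/def2-TZVP//B3LYP-D3(BJ)/def2-SVP in the gas phase goes up by 8.7 kcal/mol, from 30.9 kcal/mol to 39.6 kcal/mol. On these barriers, the E-imine path is favoured over the Z-imine path, of the paths computed.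

How far does the gap hang on the level of theory? Beside the pair just given stands a second one: the barrier in electronic energy above the reactant at its lowest located minimum at B3LYP-D3(BJ)/def2-SVP in the gas phase on the Z-imine path, 34.9 kcal/mol, is higher than that on the E-imine path, 26.8 kcal/mol.

What about the ends of the two paths? Each ends in a different molecule, and a sceptic asks where those two molecules lie against the shared starting ring. In the calculation, the reaction energy in electronic energy between the separate, relaxed molecules of the two sides at ωB97M-V/def2-TZVP//B3LYP-D3(BJ)/def2-SVP in the gas phase on the Z-imine path, 1.8 kcal/mol, is higher than that on the E-imine path, -2.9 kcal/mol.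

One question remains, and it concerns the transition states themselves. The ring bond that breaks on both paths is C5-C2, and its stretch can be read directly from the optimised structures. C5-C2 at the Z-imine transition state, 2.17 Å, is longer than that bond at the E-imine transition state, 2.10 Å. And does the C5-C2 distance at the transition state go along with the barrier here? In this pair the lower barrier in electronic energy above the reactant at its lowest located minimum at ωB97M-V/def2-TZVP//B3LYP-D3(BJ)/def2-SVP in the gas phase goes with the shorter C5-C2 distance at the transition state.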